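The bonds to look for in `C[C:6](C)=[S+:1][O-:3].CC[C:4]#[C:8]C>>CC[C:4]1=[C:8](C)[C:6](C)(C)[S:1][O:3]1` are the two new ones, C6-C8 and O3-C4. The step drawn here, read from left to right, is a 1,3-dipolar cycloaddition of a sulfine (a thiocarbonyl oxide) to an alkyne.

The left side holds two molecules. The sulfine `C[C:6](C)=[S+:1][O-:3]` has C6 carrying two methyl groups and double-bonded to S1, and S1 carries O3; as drawn, S1 bears the formal plus charge and O3 the formal minus charge. The alkyne `C[C:8]#[C:4]CC` has five carbons, with the triple bond between C4 and C8; C4 bears an ethyl group and C8 a methyl group. The two alkyne ends differ, and the drawing pairs them one way: the sulfine's oxygen ends up on the ethyl-bearing carbon, its carbon on the methyl-bearing one. No drawn bond is lost outright. C6-S1 drops to a single bond, and C8-C4 drops to a double bond. The right side is one molecule with no formal charges, `CC[C:4]1=[C:8](C)[C:6](C)(C)[S:1][O:3]1`, a ring of five atoms in the sequence O3, C4, C8, C6, S1, with sulfur and oxygen as neighbours.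

Reaction energies are differences between the separate, relaxed molecules of the two sides; the comparison is of electronic energies in the gas phase; both levels are run on one set of geometries, from B3LYP-D3(BJ)/def2-SVP. This step's reaction energy reads -56.7 kcal/mol at B3LYP-D3(BJ)/def2-SVP and -38.6 kcal/mol at B3LYP-D3(BJ)/def2-TZVP; the shift is +18.1 kcal/mol. For this class (679 counted steps), shifts run from +17.7 kcal/mol to +20.7 kcal/mol in eight cases of ten, with a median of +19.0 kcal/mol; this step, one of those counted, lies inside that span. For a further step in this class, the reaction energy at B3LYP-D3(BJ)/def2-TZVP is estimated as the one at B3LYP-D3(BJ)/def2-SVP plus 19.0 kcal/mol, give or take 1.7 kcal/mol, as far as that span reaches from the median; the margin is on the shift between the two levels alone, not on how accurate either level is. This step by the rule: -56.7 kcal/mol plus 19.0 kcal/mol comes to -37.7 kcal/mol; the value computed at B3LYP-D3(BJ)/def2-TZVP is -38.6 kcal/mol; 0.9 kcal/mol apart, inside the margin.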